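Start with what you can read off the drawing: `[CH:3]#[N+:2][NH-:6].CC(=O)c1ccc([C:8]#[CH:1])cc1>>CC(=O)c1ccc(-[c:8]2[cH:3][n:2][nH:6][cH:1]2)cc1`. On one side, C8 carries a benzene ring with an acetyl group in the para position, and C1 carries a single hydrogen. On the other side, C3 and N6 each carry one hydrogen, and N2 stands between them with none. Partner A is `[CH:3]#[N+:2][NH-:6]`, which bears N2, C3 and N6, and partner B is `[CH:1]#[C:8]c1ccc(C(C)=O)cc1`, which bears C1 and C8. As drawn, from left to right, this step is a 1,3-dipolar cycloaddition of a nitrile imine to an alkyne.

Which bonds have to form? Two of them, C3-C8 and N6-C1. You end up with a five-membered ring in which N2 and N6 sit side by side, and the acetyl-bearing benzene ring stands on C8, between C3 and C1.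

What would you expect from the structures alone? The forecaster reasoned that the acetyl-bearing ring would draw electron density out of the alkyne. It thought that C3 would carry the larger coefficient in the occupied orbital of the dipole. It also thought that C1 would carry the largest coefficient in the empty orbital of the alkyne. The natural pairing would then be C3 with C1. The forecaster judged that joining C3 to C8 would pair mismatched lobes and would place the aryl group next to the forming bond. It concluded that this orientation would pay for the mismatch with extra barrier above the complex. What about the two new bonds? The forecaster reasoned that the soft, polarizable carbon end would start bonding at a greater separation, so C3-C8 would be the more advanced bond at the saddle point. It thought the aryl group on C8 would push back, but it expected N6-C1 to be clearly the longer distance.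

Now leave the drawing and go to the transition state. The path runs in one stage, and the optimised structure has a single imaginary frequency of 416i cm-1. How long are the two forming bonds there? You find lengths of 2.38 Å for C3-C8 and 2.29 Å for N6-C1 at the transition state. The forecast of 2.25 Å for C3-C8 came out 0.13 Å too short, which counts as a hit. The forecast of 2.40 Å for N6-C1 came out 0.11 Å too long, which counts as a hit. But the guess that N6-C1 would be clearly the longer distance did not hold: it is the shorter of the two. Set those distances beside the finished ring, which has a C3-C8 distance of 1.43 Å at the product end of the path and an N6-C1 distance of 1.36 Å.

Next, a word on the scale we use: charges are IAO charges and bond orders are Wiberg bond orders in the IAO basis, at B3LYP-D3(BJ)/def2-SVP. How far has each new bond come? The bond order of C3-C8 at the transition state, 0.21, and that of N6-C1, 0.25, are about the same. C3-C8 has covered 16% of the way to its product bond order at the transition state, and N6-C1 has covered 18% of the way to its product bond order. The blind forecast that C3-C8 would be further along than N6-C1 at the transition state stays open: the calculation does not settle it. And the bonds inside the two partners? At the saddle point you read a C8-C1 bond order of 2.57 at the transition state, a C3-N2 bond order of 2.17 and an N2-N6 bond order of 1.48. Where between reactants and product does this structure lie? On average the two forming bonds stand at 17% of their change in bond order, and the saddle point is early.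

How high is the climb? Before you answer, fix the convention: the level is ωB97M-V/def2-TZVP//B3LYP-D3(BJ)/def2-SVP in the gas phase, the energies are given in electronic energy and a barrier is counted from the complex of the two partners, unless something else is named. The calculation gives a barrier of 12.6 kcal/mol in electronic energy above the complex of the two partners at ωB97M-V/def2-TZVP//B3LYP-D3(BJ)/def2-SVP in the gas phase. The blind forecast of 13.0 kcal/mol for the barrier in electronic energy above the complex of the two partners at ωB97M-V/def2-TZVP//B3LYP-D3(BJ)/def2-SVP in the gas phase came out 0.4 kcal/mol too high, which counts as a hit. And where does the step end? The path closes with a reaction energy of -107.7 kcal/mol in electronic energy between the minima at the two ends of the path at ωB97M-V/def2-TZVP//B3LYP-D3(BJ)/def2-SVP in the gas phase.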